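Look at what is drawn: `C(n1ccc2c1nccc2)(=O)c1c[c:4]c(c(C)c1)OC[CH:2]=[CH2:6]>>c12[c:4](cc(C(=O)n3c4c(cc3)cccn4)cc2C)[C@H:2]([CH2:6])CO1`. C4 is the ring carbon that carries the unpaired electron and bears no hydrogen. One neighbour of C4 bears the oxygen of the allyl ether, and from that oxygen the chain runs through a methylene group to C2, which is double-bonded to the terminal carbon C6. The other neighbour of C4 is a ring carbon with a hydrogen. A methyl group sits on the far side of the oxygen-bearing carbon, and the carbonyl group, tied to the ring nitrogen of a fused two-ring system, stands two ring positions from C4.

What happens here is an attack of an aryl radical on an allyl group that makes a five-membered ring.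

One new bond closes the ring: C2-C4 forms, and C6-C2 becomes a single bond. The unpaired electron then sits on C6, the methylene end of the product. How close must C2 and C4 come at the saddle point? How much has the alkene bond changed there? How high is the climb, and where does the step finish?

The alkene carbons show C6-C2 at 1.32 Å at the path's start. Between the two reacting carbons the computation yields C2-C4 at 2.32 Å at the saddle, beside C6-C2 of length 1.34 Å at the saddle. The closed ring carries C2-C4 of length 1.52 Å at the product end of the path, with a C6-C2 distance of 1.48 Å at the product end.

Now the energy: the zero is the reactant-side minimum, with gas-phase electronic energy. Both geometries and energies were produced by OrbMol v2, a neural network potential. For this ring closure the calculation finds a barrier that comes to 2.6 kcal/mol. The step finishes with a reaction energy of -34.6 kcal/mol from the first minimum to the last. The path started from a single starting conformer. The potential stands in for ωB97M-V with def2-TZVPD.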